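What could the forecaster see? It saw the structures, the bonds that change and the question asked, and it saw no number of the calculation. The reaction as drawn is `c12c3c4CCC5(Cc4sc3nc(C)c2[c:7]([O-:8])n(Cc2ccccc2)n1)OCCO5.C(=C)[CH2:6][Br:3]>>C1C2(OCCO2)CCc2c3c4c(c(nc3sc12)C)[c:7]([O:8][CH2:6]C=C)n(n4)Cc1ccccc1.[Br-:3]`.

The step is a displacement of halide from an alkyl halide by an aryloxide.

Which atoms are involved? In the reactants O8 bears the negative charge and is bonded to C7, and the benzyl group stands on the ring nitrogen next to C7. C6 is the methylene carbon of the allyl bromide and is bonded to Br3. As drawn, O8-C6 forms and C6-Br3 breaks, and bromine appears as the bromide anion.

How high should the barrier be? The forecaster pictured O8 attacking C6 from the backside as bromide left. It reasoned that the charge on O8 would spread into the fused ring system. The forecaster argued that this large, polarizable framework would stabilize the anion. It concluded that O8 should be moderately reactive, roughly like a phenoxide or somewhat weaker. The forecaster expected C6 to be a favourable electrophile, with bromide as a good leaving group. It judged that the neighbouring vinyl pi system would stabilize the arrangement at the saddle point. The barrier should then lie above that of a localized alkoxide, the forecaster concluded.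

What should the two bonds look like at the saddle point? The forecaster expected O8-C6 to be long there, beyond its final length. It expected C6-Br3 to be stretched from its length in the reactant.

How high is the barrier in the calculation? The zero is the two partners' complex, in gas-phase electronic energy, save where noted. Energies and coordinates stem from a neural network potential named OrbMol v2. The calculation yields a 17.8 kcal/mol barrier. The blind guess of 11.0 kcal/mol for the barrier ended up 6.8 kcal/mol too low. The path began from a single starting conformer.

How is the transition state built around C6? The optimised structure shows an angle O8-C6-Br3 of 165° in the transition structure. Bond orders (Wiberg) and charges come from GFN2-xTB. The bond to the ring carbon appears there as C7-O8 with a bond order of 1.31 in the transition structure.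

What of the new bond? The saddle point has O8-C6 with a bond order of 0.33. The product has O8-C6 at 1.46 Å at the path's product end, and the saddle point has an O8-C6 length of 1.98 Å at the saddle. The guess of 2.05 Å for O8-C6 was 0.07 Å too long.

And the bond that breaks? The transition state has C6-Br3 with a bond order of 0.41. The reactant side has a C6-Br3 separation of 1.97 Å in the path's first minimum, and the transition state has C6-Br3 of length 2.55 Å in the transition state. The guess of 2.33 Å for C6-Br3 lay 0.22 Å too short. The potential imitates ωB97M-V with def2-TZVPD.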